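Start with what sits at the reacting atoms in `CC[C@@H]1[C@@H]([N+](=O)[O-])[C@:9]2(C)[N:7]=[N:8][C@H:6]1[N:3]=[N:4]2`: bridgehead C9 carries a methyl group and bridgehead C6 carries a hydrogen. The ring carbon bonded to C9 holds the nitro group, and the ring carbon bonded to C6 holds the ethyl group. Three two-atom bridges join C9 and C6: N7 and N8 with a double bond between them, N3 and N4 with a double bond between them, and the two substituted carbons. N3 is bonded to C6 and N4 to C9. The whole step is `CC[C@@H]1[C@@H]([N+](=O)[O-])[C@:9]2(C)[N:7]=[N:8][C@H:6]1[N:3]=[N:4]2>>CC[C@@H]1[C@@H]([N+](=O)[O-])[C:9](C)=[N:7][N:8]=[CH:6]1.[N:3]#[N:4]`. As drawn, from left to right, this step is a retro-Diels-Alder loss of dinitrogen from the bicyclic adduct of an azine and an alkene. Two bonds break, C9-N4 and N3-C6, and N3 and N4 leave as dinitrogen, `N#N`, with a triple bond between them. What is new in `CC[C@@H]1[C@@H]([N+](=O)[O-])[C:9](C)=[N:7][N:8]=[CH:6]1` is a six-membered ring with two carbon-nitrogen double bonds. C9-N7 rises to a double bond, with the methyl group still on C9; C6-N8 rises to a double bond, with the hydrogen still on C6; and N7-N8 drops to a single bond. Barriers from the reactant at its lowest located minimum, in electronic energy, in the gas phase, on geometries optimised at B3LYP-D3(BJ)/def2-SVP. Between B3LYP-D3(BJ)/def2-SVP and ωB97M-V/def2-TZVP this step's barrier moves by +3.1 kcal/mol: from 8.8 kcal/mol to 11.9 kcal/mol. Among the 376 steps of its class computed alike the median move is +3.3 kcal/mol; between +2.8 kcal/mol and +3.8 kcal/mol lie eight of ten: this step lies inside that span. The barrier at ωB97M-V/def2-TZVP of a next step computed alike is estimated by its barrier at B3LYP-D3(BJ)/def2-SVP with the class's median added, give or take 0.5 kcal/mol: in the class itself that held for eight of ten or more of the steps. With nothing added this step's barriers at B3LYP-D3(BJ)/def2-SVP and at ωB97M-V/def2-TZVP lie 3.1 kcal/mol apart; once the median is added the distance is 0.2 kcal/mol (the sum: 12.1 kcal/mol): within the allowance. This step is one of the 376 steps counted.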